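How much does the barrier of this ring closure depend on the level of theory?

Let us start from the step as drawn, `C[C:9](=[CH2:6])/[CH:4]=[CH:7]/COC/[CH:2]=[CH:5]/F>>C[C:9]1=[CH:4][C@H:7]2COC[C@@H:2]2[C@@H:5](F)[CH2:6]1`. Look at the reacting carbons and their neighbours. C5 bears a fluorine atom. C9 bears a methyl group and is joined by its double bond to the methylene end C6. C7 and C2 each carry a methylene group, and those two methylene groups are linked through one oxygen atom, so the chain that joins the two double-bond systems runs through oxygen.

As drawn, from left to right, this step is an intramolecular Diels-Alder reaction.

Two bonds form, C6-C5 and C7-C2. C5-C2, C4-C7 and C6-C9 each drop to a single bond, and C9-C4 rises to a double bond. The product as drawn holds a six-membered carbon ring fused to a five-membered ring that contains the oxygen atom. At the saddle point, the ring fusion is trans.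

The saddle point and the minima on both sides were optimised at B3LYP-D3(BJ)/def2-SVP. The levels M06-2X/6-31G(d) and ωB97X-D/def2-SVP are single points on those geometries. Three questions are open. What does each single-point level do to the barrier, and in which direction? How high is the barrier at each level? What reaction energy comes with each?

Energies are given in electronic energy at B3LYP-D3(BJ)/def2-SVP in the gas phase and a barrier is counted from the reactant at its lowest located minimum, unless something else is named.

Take the shifts on their own, beginning with the first single-point level. Set against B3LYP-D3(BJ)/def2-SVP, M06-2X/6-31G(d)//B3LYP-D3(BJ)/def2-SVP raises the barrier, counted from the reactant at its lowest located minimum, by 2.6 kcal/mol; both barriers are in electronic energy in the gas phase. The second single-point level comes next. Set against B3LYP-D3(BJ)/def2-SVP, ωB97X-D/def2-SVP//B3LYP-D3(BJ)/def2-SVP raises the barrier, counted from the reactant at its lowest located minimum, by 3.5 kcal/mol; both barriers are in electronic energy in the gas phase.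

How high, then, are the barriers themselves? In the calculation, with the saddle point and the minima on both sides kept as optimised at B3LYP-D3(BJ)/def2-SVP, the barrier in electronic energy above the reactant at its lowest located minimum in the gas phase comes to 25.9 kcal/mol at B3LYP-D3(BJ)/def2-SVP, 28.5 kcal/mol at M06-2X/6-31G(d) and 29.4 kcal/mol at ωB97X-D/def2-SVP.

Now for the other end of the path, the product `CC1=C[C@H]2COC[C@@H]2[C@@H](F)C1`, taken level by level in the same order. The geometry's own level gives a -36.7 kcal/mol reaction energy between the reactant and the product, each at its lowest located minimum, in electronic energy at B3LYP-D3(BJ)/def2-SVP in the gas phase. The first single point gives a -41.9 kcal/mol reaction energy between the reactant and the product, each at its lowest located minimum, in electronic energy at M06-2X/6-31G(d)//B3LYP-D3(BJ)/def2-SVP in the gas phase. The second single point gives a -44.8 kcal/mol reaction energy between the reactant and the product, each at its lowest located minimum, in electronic energy at ωB97X-D/def2-SVP//B3LYP-D3(BJ)/def2-SVP in the gas phase.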